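The oxazole ring in `c1coc([C:7]2=[CH:2][CH2:1][N:9]=[N:3][CH2:6]2)n1>>c1coc([C:7]([CH:2]=[CH2:1])=[CH2:6])n1.[N:3]#[N:9]` is joined through the carbon between its oxygen and its nitrogen to C7, and it is the one substituent on the six-membered ring of the reactant. As drawn, from left to right, this step is a retro-Diels-Alder loss of dinitrogen from a 3,6-dihydropyridazine to a diene. Going round that ring, the atoms run C7, C2, C1, N9, N3, C6 and back to C7. C7 bears the oxazole ring and no hydrogen, and it is double-bonded to C2, which bears one hydrogen. C1 and C6 are methylene carbons, each bearing two hydrogens. C1 links C2 to N9, and C6 links C7 to N3. N9 and N3 are joined by a double bond and bear no hydrogen and no substituent. C6 therefore stands next to the ring carbon that carries the oxazole ring, whereas C1 stands next to the ring carbon that carries hydrogen. The atoms of the oxazole ring bear no labels, and none of its bonds changes. Two bonds break, C6-N3 and C1-N9, each joining a methylene carbon to a nitrogen, and the six-membered ring opens at both. N9-N3 rises to a triple bond, which gives dinitrogen, `N#N`. C6-C7 and C2-C1 each rise to a double bond, and C7-C2 drops to a single bond. The organic product, `[CH2:1]=[CH:2][C:7](=[CH2:6])c1ncco1`, is an open-chain diene with C6 and C1 as its two methylene ends and the oxazole ring on the inner carbon C7. Counted from the reactant at its lowest located minimum: electronic energies, gas phase, geometries from B3LYP-D3(BJ)/def2-SVP throughout. This step's barrier is 10.4 kcal/mol at B3LYP-D3(BJ)/def2-SVP and 13.4 kcal/mol at ωB97M-V/def2-TZVP: it moves by +3.0 kcal/mol. The 326 steps of its class computed alike show +3.3 kcal/mol in the median for that change, eight of ten between +2.5 kcal/mol and +4.4 kcal/mol: this step lies inside that span. What to allow for on a next step of this class computed alike: 1.1 kcal/mol around the barrier at B3LYP-D3(BJ)/def2-SVP with the class's median added, as in eight of ten or more of these steps. Held against this step: the sum, 13.7 kcal/mol, lies 0.3 kcal/mol from the barrier at ωB97M-V/def2-TZVP, 13.4 kcal/mol: inside the allowance.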